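Bonds to make and break, read off `C[C:5]([O:3][CH2:7][C:8](c1ccc([N+](=O)[O-])cc1)=[CH2:1])=[S:4]>>C[C:5](=[O:3])[S:4][CH2:1][C:8](c1ccc([N+](=O)[O-])cc1)=[CH2:7]`: S4-C1 forms, O3-C7 breaks. As drawn, from left to right, this step is a [3,3] rearrangement of an O-allylic thiono compound to the S-allylic thiolo compound, drawn as one step. The reactant is `[CH2:1]=[C:8]([CH2:7][O:3][C:5](C)=[S:4])c1ccc([N+](=O)[O-])cc1`. In it, C5 bears a methyl group, is double-bonded to S4 and single-bonded to O3, and O3 carries the methylene carbon C7. C7 is attached to C8, and C8 is double-bonded to the terminal methylene carbon C1. The product is `[CH2:7]=[C:8]([CH2:1][S:4][C:5](C)=[O:3])c1ccc([N+](=O)[O-])cc1`. Here S4 stands between C5 and C1, C5 is double-bonded to O3, C1 is a methylene carbon linking S4 to C8, and C7 is the terminal methylene carbon, double-bonded to C8. Around the carbon-oxygen and carbon-sulfur unit, C5-O3 rises to a double bond and S4-C5 drops to a single bond. In the three-carbon unit, C7-C8 rises to a double bond and C8-C1 drops to a single bond. Now for what sits at the reacting atoms. C1 and C7 each carry two hydrogens. C8 carries an aryl group and no hydrogen: a benzene ring with a nitro group para to the ring carbon bound to C8. The methyl group on C5 is the only substituent at that carbon outside S4 and O3. At the saddle point, S4, C5, O3, C7, C8 and C1 form a ring of six atoms, a chair. No structure was relaxed in a solvent model: each such model acts on the gas-phase geometries as they are; each barrier stands above the reactant at its lowest located minimum; one level serves throughout, B3LYP-D3(BJ)/def2-SVP, and the energies are electronic. The barrier of this step is 28.9 kcal/mol in the gas phase, 27.6 kcal/mol in a conductor-like polarizable continuum model of toluene; that makes a shift of -1.3 kcal/mol. Among the steps counted for the class, 367 in all, the same change of medium shifts the barrier by -0.9 kcal/mol in the median, and by -1.3 kcal/mol to -0.3 kcal/mol in eight of ten; this step is one of the counted; it lies at the lower edge of that span. As for a further step of this class, the class's rule gives that step's barrier in the conductor-like model of toluene as the one in the gas phase less 0.9 kcal/mol, plus or minus 0.6 kcal/mol, the span's greatest distance from the median; that margin is on the change of medium alone; the margin of this class is larger than half of its median shift (0.6 kcal/mol against 0.9 kcal/mol): in eight of ten counted steps the barrier shifts the same way, by -1.3 kcal/mol at one end and -0.3 kcal/mol at the other. With this step's own numbers the rule reads 28.9 kcal/mol less 0.9 kcal/mol, or 28.0 kcal/mol; computed in the conductor-like model of toluene, the barrier is 27.6 kcal/mol; the two lie 0.4 kcal/mol apart, inside the margin; with nothing taken off the gap would be 1.3 kcal/mol.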